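How does this azide join this alkene, and how high is the barrier on the way?

Good question, and we can take it slowly. Let's begin at the reactant end of the path, where the new bonds do not exist yet. The step as drawn, with its labels, is `Clc1ccc([N:4]=[N+:8]=[N-:3])cc1.CO/[CH:1]=[CH:2]/C#N>>CO[C@H:1]1[N:3]=[N:8][N:4](c2ccc(Cl)cc2)[C@@H:2]1C#N`. The step drawn here, read from left to right, is a 1,3-dipolar cycloaddition of an azide to an alkene.

Read the azide along its chain of three nitrogens. N4 carries the chlorophenyl ring, N8 sits in the middle with a formal positive charge, and N3 stands at the open end with a formal negative charge. The alkene offers two carbons: C1 bears the methoxy group, C2 bears the cyano group, and a double bond joins them.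

Now compare the right-hand side of the drawing. N4 is bonded to C2 and N3 is bonded to C1, so the chain of three nitrogens and the two carbons close up into a ring of five atoms. N4-C2 and N3-C1 are the two bonds that form. In the drawing, C2-C1 drops to a single bond and N4-N8 drops to a single bond, while N3-N8 is drawn double in the azide and double in the ring. Each ring carbon keeps its group, and N4 keeps the chlorophenyl ring.

That is what the drawing can tell us. For the path between its two sides we turn to the calculation, and two conventions come along. To begin with, unless the sentence names something else, read every energy as electronic energy at B3LYP-D3(BJ)/def2-SVP in the gas phase and every barrier as measured from the complex of the two partners. Likewise, charges are IAO charges and bond orders are Wiberg bond orders in the IAO basis.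

Now look at the atom pairs N4 and C2, N3 and C1. Once 3% of the stretch of the path in which the bonds change lies behind, the electronic energy at B3LYP-D3(BJ)/def2-SVP in the gas phase has come to 13.5 kcal/mol above the complex of the two partners; N4-C2 measures 2.49 Å (bond order 0.05), N3-C1 measures 2.52 Å (0.06).

Where does the transition state lie? The transition state comes at 47% of the stretch of the path in which the bonds change. Judged by how far the bond changes have come, the transition state is early.

And how high does it stand? The calculation gives a 25.5 kcal/mol barrier at B3LYP-D3(BJ)/def2-SVP in the gas phase, in electronic energy, above the complex of the two partners. Beside it comes a 29.6 kcal/mol barrier at ωB97M-V/def2-TZVP//B3LYP-D3(BJ)/def2-SVP in the gas phase, in electronic energy, above the complex of the two partners.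

Along the path the bonds change in one stage.

Then look again at N4-C2 and N3-C1. Once 96% of the stretch of the path in which the bonds change lies behind, the electronic energy at B3LYP-D3(BJ)/def2-SVP in the gas phase has come to 0.2 kcal/mol above the complex of the two partners; N4-C2 measures 1.63 Å (bond order 0.86), N3-C1 measures 1.54 Å (0.92). The path goes on beyond the point at 96% of that stretch: the energy there is still 10.8 kcal/mol above the minimum at the product end of the path. The step has a reaction energy of -10.6 kcal/mol at B3LYP-D3(BJ)/def2-SVP in the gas phase, in electronic energy, between the minima at the two ends of the path.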